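The bonds that have to be made and broken in `COC(=O)[C:3]1=[C:6]([Si](C)(C)C)[CH2:9][C:1](=[O:5])[CH2:7]1>>COC(=O)[C:3]([C:6]([Si](C)(C)C)=[CH2:9])=[CH2:7].[C-:1]#[O+:5]` are C9-C1 and C7-C1, which break, and C9-C6, C3-C7, C1-O5 and C6-C3, which change their order. The step drawn here, read from left to right, is a cheletropic loss of carbon monoxide from a cyclic ketone to a diene. The reactant, `COC(=O)[C:3]1=[C:6]([Si](C)(C)C)[CH2:9][C:1](=[O:5])[CH2:7]1`, is a five-membered ring of carbon atoms: C3, C6, C9, C1 and C7 in that sequence, with C7 joined back to C3. C1 is the ketone carbon and carries O5 as its carbonyl oxygen. Its two ring neighbours, C9 and C7, are methylene carbons, each bearing two hydrogens. C9 is also bonded to C6, and C7 to C3. The ring bond between C3 and C6 is a double bond. C3 bears a methyl ester group, joined through the ester's carbonyl carbon, and C6 bears a trimethylsilyl group, joined through silicon. Neither of these two alkene carbons carries a hydrogen. When C9-C1 and C7-C1 break, C1 leaves the ring with O5 as the separate two-atom molecule `[C-:1]#[O+:5]`, drawn with a formal negative charge on C1 and a formal positive charge on O5. C1-O5, a double bond in the ketone, is drawn there as a triple bond. In the opened carbon chain, C9-C6 rises to a double bond, C3-C7 rises to a double bond, and C6-C3 drops to a single bond. The product `[CH2:7]=[C:3]([C:6](=[CH2:9])[Si](C)(C)C)C(=O)OC` is an open-chain diene with C7 and C9 as its terminal methylene carbons, and the ester and trimethylsilyl groups stay on C3 and C6. Barriers from the reactant at its lowest located minimum, in electronic energy, in the gas phase, on geometries optimised at B3LYP-D3(BJ)/def2-SVP. -3.5 kcal/mol: by so much this step's barrier moves from B3LYP-D3(BJ)/def2-SVP, 54.4 kcal/mol, to B3LYP-D3(BJ)/def2-TZVP, 50.9 kcal/mol. Of its class 378 steps are computed alike: for them that move has a median of -3.5 kcal/mol, and eight of ten lie between -4.0 kcal/mol and -2.7 kcal/mol: this step lies inside that span. For a next step of this class computed alike: add the class's median to the barrier at B3LYP-D3(BJ)/def2-SVP and allow for 0.8 kcal/mol: so near the sum came to the barrier at B3LYP-D3(BJ)/def2-TZVP in eight of ten or more of these steps. For this step too the sum came within the allowance: 50.9 kcal/mol, 0.0 kcal/mol from its barrier at B3LYP-D3(BJ)/def2-TZVP.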